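`CO[C:4]1=[CH:2][C@@H:3](OC)[C:1]1=O>>CO[C:4](/[CH:2]=[CH:3]/OC)=[C:1]=O`

`CO[C@H:3]1[CH:2]=[C:4](C(=O)N(C)C)[C:1]1=O>>CO/[CH:3]=[CH:2]/[C:4](C(=O)N(C)C)=[C:1]=O`

Taken from left to right as drawn, the one reaction is an electrocyclic ring opening of a cyclobutenone to a vinylketene and so is the other.

One group separates the two structures: the substituent on C4 is a methoxy group in the methoxy member and a dimethylcarbamoyl group in the dimethylcarbamoyl member. On the left-hand side of each reaction stands a four-membered carbocycle with a ketone in it. The ring runs C1, C3, C2, C4 and closes back on C1. C1 is the carbonyl carbon, C3 is a stereocentre carrying a hydrogen and a methoxy group of its own, C2 carries a hydrogen, and C4 is double-bonded to C2. On the right-hand side of each reaction stands an open chain, a vinylketene. C1-C3 breaks, so the ring is gone. C1-C4 rises to a double bond, which puts C1 between C4 and the oxygen as the ketene carbon. C2-C3 rises to a double bond, drawn trans, and C4-C2 drops to a single bond. C3 is no longer a stereocentre. The changed group sits directly on C4, an atom whose bonds change, on both sides: on a ring atom on the left, on the ketene end on the right.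

Only the level changes; the reaction energies stay electronic and in the gas phase; at neither level is a structure relaxed again: reactants and products stand as optimised at B3LYP-D3(BJ)/def2-SVP; reaction energies are ranked with their signs, the more negative being the lower, and not ranked at 1.0 kcal/mol or less apart; either member's reaction energy is a difference between the reactant and the product, each at its lowest located minimum: right-hand side less left-hand side.

The methoxy member has a reaction energy of 7.5 kcal/mol at B3LYP-D3(BJ)/def2-SVP, the dimethylcarbamoyl member one of -8.3 kcal/mol; the two differ by 15.8 kcal/mol, with the dimethylcarbamoyl member the lower.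

At B3LYP-D3(BJ)/def2-TZVP the reaction energy of the methoxy member is 6.2 kcal/mol and that of the dimethylcarbamoyl member -10.2 kcal/mol; the two differ by 16.4 kcal/mol, with the dimethylcarbamoyl member the lower.

The difference, the dimethylcarbamoyl member's reaction energy less the methoxy member's, is itself a reaction energy: that of a formal exchange, the dimethylcarbamoyl member's reaction run forwards and the methoxy member's run backwards.

Putting B3LYP-D3(BJ)/def2-TZVP in place of B3LYP-D3(BJ)/def2-SVP shifts the methoxy member's reaction energy by -1.3 kcal/mol and the dimethylcarbamoyl member's by -1.9 kcal/mol; the difference was -15.8 kcal/mol and becomes -16.4 kcal/mol: a change of 0.6 kcal/mol.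

The count for this class covers 350 pairs built from 307 reactions: 0.7 kcal/mol is the median size of a difference's change, 1.9 kcal/mol that of a reaction energy's shift; in eight pairs out of ten the change is 1.4 kcal/mol or less; a lower member can be named at B3LYP-D3(BJ)/def2-SVP in 259 pairs: at B3LYP-D3(BJ)/def2-TZVP the same member is lower in 220, the other in none, and the call is too close in 39; that count includes this pair.

For one more pair from the class, no correction is applied: the difference at B3LYP-D3(BJ)/def2-SVP is taken over at B3LYP-D3(BJ)/def2-TZVP, and eight times out of ten that misses by 1.4 kcal/mol or less; the ranking is kept in 220 of 259 ranked pairs; single reaction energies are shifted at least twice as much, 1.9 kcal/mol against 0.7 kcal/mol in the median; the accuracy of either level is not what these counts test.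

The rule, applied to this pair, misses by 0.6 kcal/mol, within the 1.4 kcal/mol allowed; and the dimethylcarbamoyl member keeps the lower reaction energy from B3LYP-D3(BJ)/def2-SVP to B3LYP-D3(BJ)/def2-TZVP.

How often such an estimate holds was counted on some computed cases of the class; for further cases it may hold less often.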